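The groups on the reacting carbons are where I start in `CO[C:5]1=[CH:1][CH:6]=[CH:2]CC1.COC(=O)[C:4]#[C:3]C>>COC(=O)[C:4]1=[C:3](C)[C@H:2]2CC[C@:5]1(OC)[CH:1]=[CH:6]2`. C5 carries a methoxy group, and C1, C6 and C2 each carry one hydrogen. In `CO[C:5]1=[CH:1][CH:6]=[CH:2]CC1` the double bonds are C5-C1 and C6-C2. The ring of that molecule has six members, and two methylene groups close it between C2 and C5. In the partner, C4 carries the ester group, C3 carries a methyl group, and a triple bond joins the two carbons. Two bonds must form, C5-C4 and C2-C3. C1-C6 rises to a double bond, C5-C1 and C6-C2 each drop to a single bond, and C4-C3 ends up as a double bond. At the transition state the reacting atoms form a ring of six atoms.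

As drawn, from left to right, this step is a Diels-Alder reaction with an alkyne as the dienophile.

Turning an acyl group about its bond to the alkyne carbon can give more than one saddle point, and only one of them is given here, so its barrier is not shown to be the lowest; in a check of twelve reactions of ester and ketone alkynes (b3lyp-d3bj with def2-svp, three starts each, one group turned) two or three were found, the next about as high as the lowest on ten.

The forecaster reasoned from the structures that the methoxy group should raise the filled orbital of the diene and that the ester group should lower the empty orbital of the alkyne. The forecaster judged that the ring would hold the diene in its reactive shape at no cost. The methyl group on C3 was expected to get in the way of the forming bond. The forecaster thought alkynes would be poorer partners than alkenes, since a linear unit would have to bend. It thought these two drawbacks should take back part of the help.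

On the reaction energy, the forecaster reasoned that trading two pi bonds for two sigma bonds should run strongly downhill. It expected the loss of the triple bond to add to this, and it expected the bicyclic cage to take part of it back. It expected the ester to keep its conjugation with the new double bond.

Now for the calculation. For what follows, unless something else is named, barriers are counted from the separated molecules and given in electronic energy, in the gas phase, at ωB97M-V/def2-TZVP//B3LYP-D3(BJ)/def2-SVP. The calculation finds an 18.4 kcal/mol barrier in electronic energy above the separated molecules at ωB97M-V/def2-TZVP//B3LYP-D3(BJ)/def2-SVP in the gas phase. As for the height of the climb, the blind forecast of 22.0 kcal/mol for the barrier in electronic energy above the separated molecules at ωB97M-V/def2-TZVP//B3LYP-D3(BJ)/def2-SVP in the gas phase was 3.6 kcal/mol too high.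

That figure is bare electronic energy, and a chemist planning a reaction wants to go further. Next in line comes a 19.8 kcal/mol barrier in electronic energy with zero-point energy above the separated molecules at ωB97M-V/def2-TZVP//B3LYP-D3(BJ)/def2-SVP in the gas phase. Enthalpy brings a 19.2 kcal/mol barrier in enthalpy above the separated molecules at ωB97M-V/def2-TZVP//B3LYP-D3(BJ)/def2-SVP in the gas phase.

The quantity of activation that enters a rate is the gap between the starting point and the saddle point once heat and entropy are both counted at a given temperature and standard state.

Here the calculation has a 34.1 kcal/mol barrier in free energy (harmonic, 1 atm) above the separated molecules at ωB97M-V/def2-TZVP//B3LYP-D3(BJ)/def2-SVP in the gas phase. The treatment of the low modes gives a 34.4 kcal/mol barrier in free energy (low modes after Grimme, 1 atm) above the separated molecules at ωB97M-V/def2-TZVP//B3LYP-D3(BJ)/def2-SVP in the gas phase. A change of standard state brings a 32.2 kcal/mol barrier in free energy (harmonic, 1 M) above the separated molecules at ωB97M-V/def2-TZVP//B3LYP-D3(BJ)/def2-SVP in the gas phase. Both changes at once give a 32.5 kcal/mol barrier in free energy (low modes after Grimme, 1 M) above the separated molecules at ωB97M-V/def2-TZVP//B3LYP-D3(BJ)/def2-SVP in the gas phase.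

All of these start from the two molecules far apart. The partners can also sit together first, and that gives a second place to start counting. From there the path shows a 26.2 kcal/mol barrier in electronic energy above the complex of the two partners at ωB97M-V/def2-TZVP//B3LYP-D3(BJ)/def2-SVP in the gas phase. The same saddle point also stands at a 29.5 kcal/mol barrier in free energy (harmonic, 1 M) above the complex of the two partners at ωB97M-V/def2-TZVP//B3LYP-D3(BJ)/def2-SVP in the gas phase.

That leaves the end of the road, the bicyclic product `COC(=O)C1=C(C)[C@@H]2C=C[C@@]1(OC)CC2`. The two sides differ by a -45.7 kcal/mol reaction energy in electronic energy between the separate, relaxed molecules of the two sides at ωB97M-V/def2-TZVP//B3LYP-D3(BJ)/def2-SVP in the gas phase. The blind forecast of -40.0 kcal/mol for the reaction energy in electronic energy between the separate, relaxed molecules of the two sides at ωB97M-V/def2-TZVP//B3LYP-D3(BJ)/def2-SVP in the gas phase was 5.7 kcal/mol too high. The path itself has a -37.9 kcal/mol reaction energy in electronic energy between the minima at the two ends of the path at ωB97M-V/def2-TZVP//B3LYP-D3(BJ)/def2-SVP in the gas phase. The geometry method gives a -33.8 kcal/mol reaction energy in electronic energy between the minima at the two ends of the path at B3LYP-D3(BJ)/def2-SVP in the gas phase.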